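Which bonds have to be made and broken in `C=CC(=O)[C@@H]1C[C@@H:7]2[CH:5]=[N:8][C@H:9]1[N:6]=[N:3]2>>C=CC(=O)[C@@H]1C[CH:7]=[CH:5][N:8]=[CH:9]1.[N:3]#[N:6]`? Two bonds break, C7-N3 and N6-C9, and no bond forms between atoms that were apart, so every other change here is a change of bond order.

Look at the reactant, `C=CC(=O)[C@@H]1C[C@@H:7]2[CH:5]=[N:8][C@H:9]1[N:6]=[N:3]2`. What do you see? C7 and C9 are bridgeheads, and three bridges of two atoms each run between them. One bridge is N3 and N6, joined by a double bond. Another is C5 and N8, also joined by a double bond. The third is a methylene carbon bonded to C7 and a ring carbon bonded to C9, and that ring carbon bears the acryloyl group.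

Now cut C7-N3 and N6-C9 in your head. What leaves? N3 and N6 have lost their only links to the carbon frame, so they depart as dinitrogen, `N#N`. What remains? You are left with `C=CC(=O)[C@H]1[CH:9]=[N:8][CH:5]=[CH:7]C1`, which has a single ring of six atoms: C7, C5, N8, C9, the carbon with the acryloyl group, and the methylene carbon.

How do the electrons get there? Walk round the loop C7, C5, N8, C9, N6, N3 and count pairs. Three pairs are involved. The pair of C7-N3 ends up between C7 and C5. The double-bond pair of N8-C5 ends up between N8 and C9. The pair of N6-C9 ends up between N3 and N6. On the ring you now read a double, a single and a double bond in a row, running from C7 through C5 and N8 to C9. And the acryloyl group? None of its bonds changes in this step, and neither does any bond of the methylene carbon.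

How high is the pass between these structures?

No structure was relaxed in a solvent: each number there rests on single points at the gas-phase geometries and is set against the gas phase; energies are electronic, at B3LYP-D3(BJ)/def2-SVP, the barrier counted from the minimum at the reactant end of the path; 0.5 kcal/mol or less counts as about the same. For this step the calculation gives a barrier of 7.7 kcal/mol in the gas phase. In the conductor-like model acetonitrile raises the barrier by 1.8 kcal/mol and toluene raises it by 1.0 kcal/mol. In SMD acetonitrile raises the barrier by 2.4 kcal/mol and toluene raises it by 1.3 kcal/mol. The two continuum models part most for acetonitrile: SMD gives a barrier 0.6 kcal/mol higher than the conductor-like model. By charge is meant the IAO charge. The labelled atoms are, as drawn, the ring carbons C5, C7 and C9, the ring nitrogen N8 and the two doubly bonded nitrogens N3 and N6; at them C7-N3 and N6-C9 break, C7-C5 and C9-N8 rise to double bonds, N3-N6 rises to a triple bond, and N8-C5 drops to a single bond. Signs aside, the labelled atoms bear about as much charge at the transition state as at the reactant end of the path. In every 100 steps computed alike whose labelled atoms bear about as much charge, signs aside, at the transition state, acetonitrile in the conductor-like model lowers the barrier in 51, raises it in 16 and leaves it about the same in 33: this step belongs to the 16 with the higher barrier; in SMD acetonitrile raises this step's barrier.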